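`CC[C@]1(C(=O)OC)C[C@@H:4]2[N:2]=[N:1][C@H:5]1[CH:9]=[N:7]2>>CC[C@]1(C(=O)OC)C[CH:4]=[N:7][CH:9]=[CH:5]1.[N:1]#[N:2]`

`COC[C@@]1(C(=O)OC)C[C@H:4]2[N:2]=[N:1][C@@H:5]1[CH:9]=[N:7]2>>COC[C@@]1(C(=O)OC)C[CH:4]=[N:7][CH:9]=[CH:5]1.[N:1]#[N:2]`

Each of the two reactions drawn here, read from left to right, is a retro-Diels-Alder loss of dinitrogen from the bridged adduct of an azine and an alkene or allene.

Both reactions start from the same bicyclic skeleton. In the ethyl member and in the methoxymethyl member alike, the bridgehead carbons C4 and C5 are joined by three bridges of two atoms each. One bridge is the nitrogen pair, with N2 on C4 and N1 on C5, drawn with a double bond between them. The second is the imine unit, with N7 on C4 and C9 on C5. The third is all carbon: a ring methylene on C4 and a quaternary ring carbon on C5. Every ring of the skeleton has six atoms.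

Two bonds break, C5-N1 and N2-C4, and no new bond forms between atoms that were apart. N1-N2 rises to a triple bond, and that pair leaves as dinitrogen. C5-C9 rises to a double bond, C4-N7 rises to a double bond, and N7-C9 drops to a single bond. The other product is a single six-membered ring with one nitrogen, N7, and it keeps the quaternary carbon and the ring methylene.

The quaternary carbon carries a methyl ester group in both members. Its second substituent is the one change: an ethyl group in the ethyl member, a methoxymethyl group in the methoxymethyl member. That group sits on an unlabelled carbon next to C5, an atom that loses a bond, and it stays on the ring in the product.

All barriers here are electronic energies from one level, B3LYP-D3(BJ)/def2-SVP; both media use one set of geometries, optimised in the gas phase; a gap is called only where it is larger than 1.0 kcal/mol; a barrier means, for both members, the height above the reactant at its lowest located minimum.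

In the gas phase the calculation gives 8.1 kcal/mol for the ethyl member and 9.8 kcal/mol for the methoxymethyl member; between the two lies a gap of 1.7 kcal/mol, the ethyl member being the lower.

In a conductor-like polarizable continuum model of toluene the barrier is 9.0 kcal/mol for the ethyl member and 10.7 kcal/mol for the methoxymethyl member: the two lie 1.7 kcal/mol apart, and the ethyl member has the lower barrier.

The ethyl member's barrier moves by +0.9 kcal/mol from the gas phase to the conductor-like model of toluene, the methoxymethyl member's by +0.9 kcal/mol; the gap, the methoxymethyl member's barrier less the ethyl member's, stays at +1.7 kcal/mol: unchanged to the tenth.

Across 416 counted pairs of 385 reactions in this class, barriers move by 1.0 kcal/mol in the median, gaps by 0.1 kcal/mol, each taken without its sign; in eight of ten pairs the gap moves by 0.2 kcal/mol at most; 71 of the pairs have a gap that is called in the gas phase: in the conductor-like model of toluene the order is kept in 58 of these, turned round in none and too close to call in 13; this pair is one of those counted.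

When a further pair of the class is taken up, take the gap in the gas phase as the estimate of the gap in the conductor-like model of toluene, usually to within 0.2 kcal/mol; against a gap's 0.1 kcal/mol, a barrier's own median move is 1.0 kcal/mol: twice as much or more; what is counted is what the change of medium does to a pair's gap, not the error of the continuum model.

The gap of this pair moves by 0.0 kcal/mol, which lies within the 0.2 kcal/mol that covers eight cases of ten; the ethyl member has the lower barrier in the gas phase and in the conductor-like model of toluene alike: the order holds.

How often such an estimate holds was counted on some computed cases of the class; for further cases it may hold less often.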